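Let us start with what the drawing tells you. The first partner is `[CH:6]#[N+:2][NH-:5]`, a chain of three heavy atoms. C6 is a terminal carbon carrying one hydrogen, N2 in the middle carries the formal positive charge, and N5 at the other end carries one hydrogen and the formal negative charge. The second partner is `C/[CH:8]=[CH:7]/C#N`. Its double bond joins C8 and C7. What sits on those two carbons? A methyl group on C8 and a cyano group on C7, on opposite sides of the double bond, each carbon keeping one hydrogen.

Now look at the product, `C[C@@H:8]1[CH:6]=[N:2][NH:5][C@H:7]1C#N`. It is a ring of five atoms: C8, C6, N2, N5 and C7. Two new bonds are needed to close it. C6-C8 forms between the carbon end of the three-atom chain and the methyl-bearing carbon. N5-C7 forms between the nitrogen end and the carbon that holds the cyano group. Inside the partners, C6-N2 is drawn triple at the start and double in the ring, and C8-C7 drops to a single bond. The methyl and cyano groups end up on neighbouring ring carbons, both of which are now stereocentres.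

At the transition state the reacting atoms form a ring of five atoms, so you can keep the same five labels in view all the way. Three questions are open. Where on the path does the transition state lie? How high is it? And how do the two new bonds stand at each point you stop at?

Before any number, two conventions. For the bonds, by bond order is meant the Wiberg bond order in the IAO basis. For the energies, barriers are counted from the complex of the two partners; unless something else is named they are given in electronic energy, in the gas phase, at B3LYP-D3(BJ)/def2-SVP.

Take a stop on the reactant side and look at the two gaps that have to close, carbon to carbon and nitrogen to carbon: at 26% of the stretch of the path in which the bonds change the electronic energy at B3LYP-D3(BJ)/def2-SVP in the gas phase is 8.8 kcal/mol above the complex of the two partners, with C6-C8 at 2.30 Å (bond order 0.24), N5-C7 at 2.53 Å (0.15).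

Where is the top? In the calculation, the transition state lies at 32% of the stretch of the path in which the bonds change. How does that count on the scale of bond change? Judged by how far the bond changes have come, the transition state is early. And the height? The computed path has a barrier in electronic energy above the complex of the two partners at B3LYP-D3(BJ)/def2-SVP in the gas phase that comes to 9.2 kcal/mol. A single-point energy on the same geometries yields a barrier in electronic energy above the complex of the two partners at ωB97M-V/def2-TZVP//B3LYP-D3(BJ)/def2-SVP in the gas phase that comes to 11.4 kcal/mol.

Is there any resting place beyond the top, an intermediate with only one bond made? The path runs in one stage.

You still want to know when each new bond is at the midpoint of its change. For the carbon-carbon contact, C6-C8 reaches half of its change at 43% of the stretch of the path in which the bonds change. For the nitrogen-carbon contact, N5-C7 reaches half of its change at 58% of that stretch.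

Now go to the product end of the stretch. Look again at the same two distances and at their bond orders, and look at where the energy stands against the complex you started from: at 99% of the stretch of the path in which the bonds change the electronic energy at B3LYP-D3(BJ)/def2-SVP in the gas phase is 41.5 kcal/mol below the complex of the two partners, with C6-C8 at 1.53 Å (bond order 0.98), N5-C7 at 1.67 Å (0.88).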